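`COC[c:4]1nc[cH:1][n:2][n:3]1.Fc1ccc([C:6]#[CH:9])cc1`

Two carbon-carbon bonds have to be made, C4-C6 and C1-C9, and two ring bonds have to be broken, C4-N3 and N2-C1. The reaction as drawn is `COC[c:4]1nc[cH:1][n:2][n:3]1.Fc1ccc([C:6]#[CH:9])cc1>>COC[c:4]1nc[cH:1][cH:9][c:6]1-c1ccc(F)cc1.[N:2]#[N:3]`.

The ring of `COC[c:4]1nc[cH:1][n:2][n:3]1` has six members, three of them nitrogen. In it N3 is bonded to C4 and N2 to C1, and N2 and N3 are neighbours. C4 carries the methoxymethyl group and C1 carries a hydrogen. C4 and C1 stand opposite each other in that ring. In `[CH:9]#[C:6]c1ccc(F)cc1` the triple bond joins C6, which carries the fluorophenyl group, to C9, which carries a hydrogen. Each of the two ring carbons has one alkyne carbon to meet: C4 takes C6 and C1 takes C9. N2 and N3 leave as `N#N`. The ring of `COCc1ncccc1-c1ccc(F)cc1` has six members too, one of them nitrogen. Four of its atoms come from `COCc1nccnn1` and two from `C#Cc1ccc(F)cc1`.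

As drawn, from left to right, this step is a Diels-Alder reaction of a triazine or pyridazine with an alkyne in which dinitrogen leaves in the same kinetic step. From the saddle point the path followed at this level leads down to the aromatic ring and dinitrogen and passes the bicyclic adduct's geometry without stopping at a minimum.

The drawing leaves open how high the path climbs, where along it the transition state lies, and in what sequence C4-C6, C1-C9, C4-N3 and N2-C1 change. The level is B3LYP-D3(BJ)/def2-SVP in the gas phase, the energies are given in electronic energy and a barrier is counted from the complex of the two partners, unless something else is named. By bond order is meant the Wiberg bond order in the IAO basis, by charge the IAO charge.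

How high does the saddle point stand? The calculation gives a barrier of 25.5 kcal/mol in electronic energy above the complex of the two partners at B3LYP-D3(BJ)/def2-SVP in the gas phase. Beside it stands a barrier of 30.2 kcal/mol in electronic energy above the complex of the two partners at ωB97M-V/def2-TZVP//B3LYP-D3(BJ)/def2-SVP in the gas phase.

Where does the transition state lie? The transition state comes at 14% of the stretch of the path in which the bonds change. At the transition state the four forming and breaking bonds stand, on average, at 20% of their change in bond order; under 40% counts as early and over 60% as late, so it is early; the per cent of the stretch measures something else, the place on the way.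

Of the two new bonds, which has come further at the transition state? At the transition state, C4-C6 is less advanced than C1-C9. And how does C4-C6 stand against C4-N3, the ring bond at the same carbon? At the transition state, C4-C6 and C4-N3 are about equally far along.

Look next at the pairs C1 and C9, C4 and C6: at 24% of the stretch of the path in which the bonds change, the electronic energy at B3LYP-D3(BJ)/def2-SVP in the gas phase is 19.5 kcal/mol above the complex of the two partners, with C4-C6 at 2.32 Å (bond order 0.39), C1-C9 at 1.67 Å (0.80), C4-N3 at 1.40 Å (1.16), N2-C1 at 1.45 Å (1.03).

Do the new bonds and the ring bonds change together or one after the other? Along the path C1-C9 changes before C4-N3, and along the path N2-C1 lags behind C4-C6. In figures, C1-C9 has made half of its change by 22% of the stretch of the path in which the bonds change, and C4-N3 has made half of its change by 70% of that stretch. C4-C6 has made half of its change by 36% of that stretch, and N2-C1 has made half of its change by 67% of that stretch. The path runs in two stages through a single transition state, with no minimum between them.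

Now the ring bonds C4-N3 and N2-C1 are the ones to watch: at 75% of the stretch of the path in which the bonds change, the electronic energy at B3LYP-D3(BJ)/def2-SVP in the gas phase is 20.4 kcal/mol below the complex of the two partners, with C4-C6 at 1.49 Å (bond order 1.06), C1-C9 at 1.46 Å (1.13), C4-N3 at 1.77 Å (0.58), N2-C1 at 1.80 Å (0.57). The point at 75% of that stretch is not the path's end: its energy stands 73.6 kcal/mol above the minimum at the product end of the path. The step has a reaction energy that comes to -94.0 kcal/mol in electronic energy between the minima at the two ends of the path at B3LYP-D3(BJ)/def2-SVP in the gas phase.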